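`COC(=O)C[N+:6](=[CH2:4])[O-:7].Clc1ccc([C:5]#[CH:1])cc1`

Two bonds have to be made, C4-C1 and O7-C5, and nothing is taken on trust beyond the drawing itself: `COC(=O)C[N+:6](=[CH2:4])[O-:7].Clc1ccc([C:5]#[CH:1])cc1>>COC(=O)C[N:6]1[CH2:4][CH:1]=[C:5](c2ccc(Cl)cc2)[O:7]1`. No bond breaks outright in that drawing. C4-N6 drops to a single bond. C1-C5 is drawn triple on the left and double on the right.

C4 is the methylene carbon, joined by its double bond to N6. N6 bears the formal positive charge, and O7, single-bonded to N6, bears the formal negative charge. The third substituent on N6 is a methylene group carrying the methyl ester. In the second molecule, C1 is the terminal alkyne carbon with its one hydrogen, and C5 carries the para-chlorophenyl ring. The product as drawn holds a five-membered ring. Walking round it, one meets N6, C4, C1, C5 and O7, and then N6 again. O7 is now bonded to both N6 and C5, and the formal charges are gone.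

The step drawn here, read from left to right, is a 1,3-dipolar cycloaddition of a nitrone to an alkyne.

A name is only a name; the atoms have to be asked. Any figure needs its terms pinned down: what follows is electronic energy at B3LYP-D3(BJ)/def2-SVP in the gas phase, with each barrier counted from the complex of the two partners, wherever nothing else is named. Bond orders need a definition too: by bond order is meant the Wiberg bond order in the IAO basis.

The pairs to watch are C4 with C1 and O7 with C5. How many ångström separate each pair near the reactant end of the stretch, and what bond order does each pair carry there? 1% into the stretch of the path in which the bonds change, the electronic energy at B3LYP-D3(BJ)/def2-SVP in the gas phase stands at 5.9 kcal/mol above the complex of the two partners; C4-C1 is 2.69 Å long (bond order 0.06), O7-C5 is 2.60 Å long (0.05).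

How high is the barrier between the two ends of the path, once a number is put on it? The calculation gives a 12.6 kcal/mol barrier above the complex of the two partners, in electronic energy at B3LYP-D3(BJ)/def2-SVP in the gas phase. Beside it stands a 15.5 kcal/mol barrier above the complex of the two partners, in electronic energy at ωB97M-V/def2-TZVP//B3LYP-D3(BJ)/def2-SVP in the gas phase.

And where on the path does that transition state stand? The transition state lies at 37% of the stretch of the path in which the bonds change.

Is a place on the path enough to call the transition state early or late, or does that call need the bond orders of C4-C1 and O7-C5? Early or late is judged here by the bond orders: on average the two forming bonds have come 29% of their way at the transition state (early under 40%, late over 60%), which makes it early; the place on the way, in per cent of the stretch, is a second measure. The path runs in one stage.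

Past the saddle, what do C4-C1 and O7-C5 look like: how long is each, and what bond order has each reached at a point well on the product side of the transition state? 75% into the stretch of the path in which the bonds change, the electronic energy at B3LYP-D3(BJ)/def2-SVP in the gas phase stands at 11.6 kcal/mol below the complex of the two partners; C4-C1 is 1.62 Å long (bond order 0.91), O7-C5 is 1.88 Å long (0.68). At 75% of that stretch the path is not yet at its end: the energy there lies 35.0 kcal/mol above the minimum at the product end of the path. The calculation finds a reaction energy that comes to -46.6 kcal/mol between the minima at the two ends of the path, in electronic energy at B3LYP-D3(BJ)/def2-SVP in the gas phase.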